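What happens to the atoms in this step, and what margin should I keep on a further step of its kind?

Start with the groups at the reacting atoms in the drawing: `[cH:3]1[cH:4][cH:9][n:10][n:1][cH:6]1.CO/[CH:7]=[CH:2]/C=O>>CO[C@@H:7]1[C@@H:9]2[CH:4]=[CH:3][C@@H:6]([N:1]=[N:10]2)[C@H:2]1C=O`. As drawn, from left to right, this step is a Diels-Alder reaction of an azine with an alkene. In the ring molecule `[cH:3]1[cH:4][cH:9][n:10][n:1][cH:6]1`, four carbons and two adjacent nitrogens, N1 and N10, make up a six-membered ring. C9 and C6 each carry one hydrogen, and each is bonded to a nitrogen: C9 to N10, C6 to N1. The partner `CO/[CH:7]=[CH:2]/C=O` is an open-chain alkene. Its C7 carries a methoxy group and one hydrogen, and its C2 carries a formyl group and one hydrogen. Two bonds form: C9-C7 joins the methoxy-bearing carbon to the ring, and C6-C2 joins the formyl-bearing carbon. No bond is gone outright. C7-C2, C9-N10, N1-C6, C4-C9 and C3-C6 each drops to a single bond. N10-N1 and C3-C4 each rises to a double bond. The product `CO[C@H:7]1[C@H:2](C=O)[C@H:6]2[CH:3]=[CH:4][C@@H:9]1[N:10]=[N:1]2` is one bicyclic molecule with C9 and C6 as its bridgeheads. Three bridges link them: N10 with N1, C4 with C3, and C7 with C2. C7, C9, C6 and C2 are all drawn as stereocentres there.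

The energies are electronic, in the gas phase; the geometries come from B3LYP-D3(BJ)/def2-SVP and stay the same at both levels; reaction energies are differences between the separate, relaxed molecules of the two sides. From B3LYP-D3(BJ)/def2-SVP to B3LYP-D3(BJ)/def2-TZVP this step's reaction energy goes from 3.5 kcal/mol to 9.5 kcal/mol: a shift of +6.0 kcal/mol. Within the class, over 586 counted steps, shifts run from +5.1 kcal/mol to +7.5 kcal/mol in eight cases of ten, with a median of +6.0 kcal/mol; this step, one of those counted, lies inside that span. Given a further step of the class, the reaction energy at B3LYP-D3(BJ)/def2-TZVP is estimated as the one at B3LYP-D3(BJ)/def2-SVP plus 6.0 kcal/mol, with a margin of 1.5 kcal/mol (how far the span above reaches from its median); the margin is on the shift between the two levels alone, not on how accurate either level is. Worked on this step, 3.5 kcal/mol plus 6.0 kcal/mol makes 9.5 kcal/mol: the value at B3LYP-D3(BJ)/def2-TZVP, to the tenth. With the geometries unchanged, a better level, ωB97M-V/def2-TZVP, gives this step a reaction energy of -2.5 kcal/mol. In electronic energy the step is therefore downhill, not uphill.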